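`C=C[N:2]=[N+:3]=[N-:6].COC(=O)CC[C:7]#[CH:5]>>C=C[n:2]1[n:3][n:6][cH:5][c:7]1CCC(=O)OC`

`C=C[N:2]=[N+:3]=[N-:6].CC(=O)N(C)C[C:7]#[CH:5]>>C=C[n:2]1[n:3][n:6][cH:5][c:7]1CN(C)C(C)=O`

One class holds both reactions shown: taken from left to right as drawn, either one is a 1,3-dipolar cycloaddition of an azide to an alkyne.

Both the (methoxycarbonyl)methyl member and the acetyl(methyl)amino member share one left-hand partner, the vinyl azide `C=C[N:2]=[N+:3]=[N-:6]`, whose chain of nitrogens runs N2, N3, N6. The second partner in each is a terminal alkyne: C5 bears the hydrogen, and C7 bears a methylene carbon that carries the rest of the chain, `[CH:5]#[C:7]CCC(=O)OC` in the (methoxycarbonyl)methyl member and `[CH:5]#[C:7]CN(C)C(C)=O` in the acetyl(methyl)amino member. On the right-hand side of each reaction stands a single molecule, `C=C[n:2]1[n:3][n:6][cH:5][c:7]1CCC(=O)OC` and `C=C[n:2]1[n:3][n:6][cH:5][c:7]1CN(C)C(C)=O` respectively, built around a five-membered triazole ring. Two bonds are new in it, N2-C7 and N6-C5. No bond between the labelled atoms is gone as drawn: C7-C5, a triple bond on the left, and N3-N6 both remain as ring bonds on the right. The one group that changes is the substituent on that methylene carbon: a (methoxycarbonyl)methyl group in one member, an acetyl(methyl)amino group in the other. It sits neither on an atom whose bonds change nor next to one: the methylene carbon separates it from C7, on the left-hand side and on the right-hand side alike.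

Both reaction energies are defined alike: the difference between the separate, relaxed molecules of the two sides, with the left-hand side subtracted; lower means more negative or less positive, and a lower member is named only where the two differ by more than 1.0 kcal/mol; in the solvent model no structure is relaxed again: reactants and products stand as optimised in the gas phase; the level B3LYP-D3(BJ)/def2-SVP and electronic energy are common to the four reaction energies.

In the gas phase the (methoxycarbonyl)methyl member shows a reaction energy of -72.8 kcal/mol, the acetyl(methyl)amino member one of -76.0 kcal/mol; the acetyl(methyl)amino member's reaction energy is the lower of the two, by 3.2 kcal/mol.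

In a conductor-like polarizable continuum model of acetonitrile the reaction energy of the (methoxycarbonyl)methyl member is -74.2 kcal/mol and that of the acetyl(methyl)amino member -77.0 kcal/mol; the two differ by 2.8 kcal/mol, with the acetyl(methyl)amino member the lower.

The difference, the acetyl(methyl)amino member's reaction energy less the (methoxycarbonyl)methyl member's, is what a formal exchange would cost or give: the acetyl(methyl)amino member's reaction forwards together with the (methoxycarbonyl)methyl member's backwards.

Putting the conductor-like model of acetonitrile in place of the gas phase shifts the (methoxycarbonyl)methyl member's reaction energy by -1.4 kcal/mol and the acetyl(methyl)amino member's by -1.0 kcal/mol; that takes the difference from -3.2 kcal/mol to -2.8 kcal/mol: a change of 0.4 kcal/mol.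

From 327 reactions of this class 420 pairs were formed and counted: the median sizes are 1.2 kcal/mol for the shift of a reaction energy and 0.4 kcal/mol for the change of a difference; in eight pairs out of ten the change stays at 1.0 kcal/mol or less; 264 pairs can be ranked in the gas phase, and in the conductor-like model of acetonitrile the ranking is unchanged in 215, reversed in 1 and lost, as too close, in 48; this pair is part of that count.

In the case of one more pair from this class, carry the difference in the gas phase over unchanged; eight times out of ten the difference in the conductor-like model of acetonitrile lies within 1.0 kcal/mol of that; in 215 of the 264 ranked pairs the lower member stays the same; single reaction energies are shifted at least twice as much, 1.2 kcal/mol against 0.4 kcal/mol in the median; the 1.0 kcal/mol reflects how the differences scatter, not how accurate the continuum model is.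

Carried over unchanged, this pair's difference would be off by 0.4 kcal/mol, within the 1.0 kcal/mol allowed; and the acetyl(methyl)amino member keeps the lower reaction energy from the gas phase to the conductor-like model of acetonitrile.

How often such an estimate holds was counted on some computed cases of the class; for further cases it may hold less often.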